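A: The ring of four reacting atoms at the saddle point belongs to this step, `C[CH2:8][NH:5][CH:7]=O>>[H]/[N:5]=[CH:8]\C.O=[CH2:7]`, and it holds C8, N5, C7 and H8.

B: Read the drawing for me. What is bonded to what on the left?

A: One molecule stands there, a formamide with an ethyl group on N5. C7 is the formyl carbon, joined to N5 and doubly bonded to oxygen. C8 is the methylene carbon of the ethyl group, and it carries H8.

B: And on the right?

A: Two molecules. The former H8 now sits on C7. So C7-H8 is a new bond, C8-H8 breaks, N5-C7 breaks, and C8-N5 rises to a double bond.

B: What stays as it was?

A: The methyl group stays on C8, the oxygen stays on C7, and N5 keeps its own hydrogen. C7 ends up in formaldehyde, while C8 and N5 end up in an imine.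

B: Where do the geometries come from?

A: The saddle point and the minima on both sides were optimised at B3LYP-D3(BJ)/def2-SVP, in the gas phase. Each other level here is a single point on those geometries.

B: Then three questions are open. How high is the saddle point? How far does that number differ from level to level? What separates the two ends of the path?

A: The convention comes first. Barriers are counted from the minimum at the reactant end of the path; unless something else is named they are given in electronic energy, in the gas phase, at B3LYP-D3(BJ)/def2-SVP.

B: Give me the shifts before the barriers. Start with the level that keeps the basis set.

A: In the calculation, going from B3LYP-D3(BJ)/def2-SVP to B3LYP/def2-SVP//B3LYP-D3(BJ)/def2-SVP, in electronic energy in the gas phase, moves the barrier, counted from the minimum at the reactant end of the path, by 0.1 kcal/mol, which counts as about the same.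

B: And the level with another functional and another basis set?

A: Here, going from B3LYP-D3(BJ)/def2-SVP to M06-2X/def2-TZVP//B3LYP-D3(BJ)/def2-SVP, in electronic energy in the gas phase, raises the barrier, counted from the minimum at the reactant end of the path, by 1.9 kcal/mol.

B: Now the barriers themselves, level by level.

A: On the geometries optimised at B3LYP-D3(BJ)/def2-SVP, the saddle point's and those of the minima on both sides, the barrier in electronic energy above the minimum at the reactant end of the path in the gas phase comes to 86.8 kcal/mol at B3LYP-D3(BJ)/def2-SVP, 87.0 kcal/mol at B3LYP/def2-SVP and 88.7 kcal/mol at M06-2X/def2-TZVP.

B: That leaves the two ends of the path. What lies between them?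

A: The calculation assigns the step a 38.7 kcal/mol reaction energy in electronic energy between the minima at the two ends of the path at B3LYP-D3(BJ)/def2-SVP in the gas phase. Next to that entry stands a 38.1 kcal/mol reaction energy in electronic energy between the minima at the two ends of the path at B3LYP/def2-SVP//B3LYP-D3(BJ)/def2-SVP in the gas phase. The third entry is a 37.2 kcal/mol reaction energy in electronic energy between the minima at the two ends of the path at M06-2X/def2-TZVP//B3LYP-D3(BJ)/def2-SVP in the gas phase.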